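`CO[C@@]1(C)c2c(C=C(C)C)ccc([CH:1]=[O:6])c2C[C@@H]1O.[RuH:3]<-1<-2<-3<-4<-56(<-[NH:4](C)CC[O]6)<-[cH]6[cH]5[cH]4[cH]1[cH]2[cH]36`

Take the organic partner first: an aldehyde, with C1 bonded to O6 and to an aromatic ring. Fused to that ring is a five-membered ring carrying methoxy, methyl and hydroxyl groups, and a branched alkenyl group sits on the aromatic ring as well. Here is the step, with the aldehyde written first and its ruthenium partner after it: `CO[C@@]1(C)c2c(C=C(C)C)ccc([CH:1]=[O:6])c2C[C@@H]1O.[RuH:3]<-1<-2<-3<-4<-56(<-[NH:4](C)CC[O]6)<-[cH]6[cH]5[cH]4[cH]1[cH]2[cH]36>>CO[C@@]1(C)c2c(C=C(C)C)ccc([CH2:1][OH:6])c2C[C@@H]1O.[Ru:3]<-1<-2<-3<-4<-56([O]CC[N:4]6C)<-[cH]6[cH]5[cH]4[cH]3[cH]1[cH]62`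

The step is the reduction of a carbonyl group by a ruthenium hydride and the amine bound beside it. What sits on the metal? The ligands of Ru3 at the start include benzene and an amino alkoxide. Ru3 also carries H3, and N4, the amine nitrogen bonded to Ru3, carries H4 and a methyl group. A five-membered ring holds Ru3, N4 and the alkoxide oxygen. A neural network potential named OrbMol v2 gave energies and structures. Which atoms trade partners? By the drawing, C1-H3 and O6-H4 form, and Ru3-H3 and N4-H4 break. You will follow those two hydrogens from here on. At the start and at the end the two molecules lie together as a single complex.

The forecaster was given the structures, the type of step, the method and a remark on the start, and no number. The forecaster judged the hydride strongly hydridic, with the anionic oxygen donor and the benzene ring pushing electron density onto the metal. It reasoned that the acidic H4 would hold O6 by a hydrogen bond, giving a pre-organised starting complex, and expected both hydrogens to cross in one concerted, six-membered, outer-sphere step, with no contact between the carbonyl and ruthenium. It expected that step to be asynchronous, with H3 leading while the charge building on O6 pulled H4 across, leaving N4-H4 only a little stretched at the saddle point. It judged the electron-rich aryl ring to make the aldehyde slightly less electrophilic, but reasoned that a favourable contact between the ring's edge hydrogens and the benzene ligand would lower the saddle point, mistakenly reversing the usual contact, in which the benzene ligand's hydrogens point at the face of the aryl ring. It judged the hindered substituents too far from the reacting centre to matter much. With the partners already together and the hydride reactive, it expected a low barrier and a fairly early saddle point, with H3 still far from C1 and the Ru3-H3 bond only moderately stretched.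

Now turn to the calculation. Which arrangement did it take? In the arrangement computed, the aromatic ring on C1 faces the ring ligand of Ru3. The path runs through to the alcohol, and it is less sure that no ion pair, with the hydride alone moved, lies on the way behind a saddle point of its own. OrbMol v2 aims to copy ωB97M-V/def2-TZVPD, and a small network trained at this level on like steps corrected its electronic energies. The electronic energies include no zero-point energy, and a hydrogen moves in this step. Counting starts at the starting form, with gas-phase electronic energy. The reaction crosses an 11.7 kcal/mol barrier. One arrangement and conformer of the partners was followed, and a lower one may exist. For the barrier the forecast came to 7.0 kcal/mol, 4.7 kcal/mol too low. The step ends 1.0 kcal/mol below its start.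

Now the geometry, the part you can picture. How far along is the transfer? At the saddle point the hydride lies nearer to carbon than to the metal but still bridges both, and the proton is on the move. At the top of the barrier C1-H3 stands at 1.21 Å, and at the top of the barrier Ru3-H3 comes to 1.98 Å. The guess for C1-H3 at the saddle, 1.62 Å, turned out 0.41 Å too long. The guess for Ru3-H3 in the transition state, 1.71 Å, ended up 0.27 Å too short. And the proton? N4-H4 comes to 1.15 Å at the top of the barrier, and O6-H4 is 1.36 Å at the top of the barrier. Ru3-N4 is 2.11 Å at the top of the barrier, and O6-C1 stands at 1.33 Å at the top of the barrier. The angle Ru3-H3-C1 is 145° at the top of the barrier, and the angle N4-H4-O6 is 170° at the top of the barrier. No bond lengths are given for the start and the end, as too few were checked. Only this step of the cycle was computed.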